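What happens when the azide chain on this pyridine ring closes up, and how high is the barrier on the way?

Good question; let us take it slowly, beginning at the reactant end of the path and writing the step down with its labels: `c1cc(C2OCCO2)[n:1][c:2]([N:6]=[N+:9]=[N-:4])c1>>c1cc(C2OCCO2)[n:1]2[n:4][n:9][n:6][c:2]2c1`.

Read the left side. There is a six-membered ring with one nitrogen in it, N1. The two ring atoms on either side of N1 are carbons, and each carries a substituent. One of them, C2, holds the azide chain: N6 is bonded to C2, N9 stands in the middle of the chain, and N4 is its terminal atom. The other carbon beside N1 carries a five-membered ring with two oxygens in it, and no atom of that ring has a label.

Now read the right side. A new five-membered ring stands fused to the six-membered one. Walk around it by the labels: start at C2, go on to N6, then N9, then N4, and come back through N1, which was bonded to C2 all along. The chain atoms keep their sequence, and the terminal atom N4 is the one that meets N1. So N1-N4 closes the ring, and it is the one bond that forms. Nothing breaks.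

As drawn, from left to right, this step is an azide-tetrazole ring closure.

By bond order is meant the Wiberg bond order in the IAO basis. In those terms two further bonds take part: the order of C2-N6 goes up and the order of N9-N4 goes down.

The questions are now plain. How many stages does the path have? Where on it does the transition state lie? How high is that transition state? And how do the two ends of the path compare in energy?

For the energies, the level is B3LYP-D3(BJ)/def2-SVP in the gas phase and the energies are given in electronic energy, unless something else is named; a barrier is counted from the minimum at the reactant end of the path.

Take the shape of the path. The path has a single stage.

Now for the top of the climb. The atoms to watch are N1 and N4, the pair that ends up bonded in the new ring. The transition state comes at 47% of the stretch of the path in which the bonds change. At 47% of the stretch of the path in which the bonds change the electronic energy at B3LYP-D3(BJ)/def2-SVP in the gas phase is 20.7 kcal/mol above the minimum at the reactant end of the path, with N1-N4 at 1.99 Å (bond order 0.45).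

For the barrier of the step, the calculation finds a barrier in electronic energy above the minimum at the reactant end of the path at B3LYP-D3(BJ)/def2-SVP in the gas phase that comes to 20.7 kcal/mol. Beside it stands a barrier in electronic energy above the minimum at the reactant end of the path at ωB97M-V/def2-TZVP//B3LYP-D3(BJ)/def2-SVP in the gas phase that comes to 20.1 kcal/mol.

How far have the bond changes come at the transition state? Judged by how far the bond changes have come, the transition state is early. And where on the stretch does the new bond reach its midway mark? N1-N4 is half changed at 60% of the stretch of the path in which the bonds change.

Stay with N1 and N4 for a second look, this time at the closing edge of the stretch. At 99% of the stretch of the path in which the bonds change the electronic energy at B3LYP-D3(BJ)/def2-SVP in the gas phase is 5.7 kcal/mol above the minimum at the reactant end of the path, with N1-N4 at 1.42 Å (bond order 1.11). At 99% of that stretch the path is not yet at its end: the energy there lies 4.0 kcal/mol above the minimum at the product end of the path. The calculation gives a reaction energy of 1.7 kcal/mol in electronic energy between the minima at the two ends of the path at B3LYP-D3(BJ)/def2-SVP in the gas phase. With the geometries unchanged, a better level, ωB97M-V/def2-TZVP, gives this step a reaction energy of -4.1 kcal/mol. In electronic energy the step is therefore downhill, not uphill.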